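The forecaster could see the structures, the bonds that change, the level and the medium. It could not see any number of the calculation. The step in front of it is `FC(F)(F)[C:2]([O:9][C@H:5](c1ccc(Cl)cc1)[CH:6]=[CH2:4])=[NH:1]>>FC(F)(F)[C:2](=[O:9])[NH:1][CH2:4]/[CH:6]=[CH:5]/c1ccc(Cl)cc1`.

The step drawn here, read from left to right, is a [3,3]-sigmatropic rearrangement of an allylic imidate to an amide (the Overman type).

Which bonds change? On the left, O9 is bonded to C2 and to C5. C2 bears the trifluoromethyl group and a double bond to N1, while C5 bears the chlorophenyl ring and the carbon chain that ends in the C6-C4 double bond. In the drawn product, N1-C4 forms and O9-C5 breaks. C2-O9 rises to a double bond and N1-C2 drops to a single bond. C5-C6 rises to a double bond and C6-C4 drops to a single bond. The atoms O9, C2, N1, C4, C6 and C5 are those of the ring in which all this happens, a ring of six atoms.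

How high should the barrier be? The forecaster reasoned that the trifluoromethyl group would make the imidate a better leaving group at oxygen. It argued that this would loosen O9-C5. To the forecaster, the chlorophenyl ring would spread the positive charge developing on C5 as the oxygen departs. It concluded that the barrier would lie below that of simple allylic imidates.

What should the transition state look like? The forecaster expected O9-C5 to be stretched and N1-C4 to be partly made. It pictured both bonds between bonded and nonbonded distances. It reasoned that a strongly downhill step would pull the transition state toward the reactant side. It concluded that the transition state would be central all the same.

Now the energies, and the balance of the whole step comes before the climb. For all of them, unless something else is named, barriers are counted from the reactant at its lowest located minimum and given in electronic energy, in the gas phase, at ωB97M-V/def2-TZVP//B3LYP-D3(BJ)/def2-SVP. Between the two ends of the step stands a -18.5 kcal/mol reaction energy in electronic energy between the reactant and the product, each at its lowest located minimum at ωB97M-V/def2-TZVP//B3LYP-D3(BJ)/def2-SVP in the gas phase.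

How high is the climb between those ends? With the saddle point and the minima on both sides kept as optimised at B3LYP-D3(BJ)/def2-SVP, the barrier in electronic energy above the reactant at its lowest located minimum in the gas phase comes to 27.0 kcal/mol at B3LYP-D3(BJ)/def2-SVP, 34.4 kcal/mol at M06-2X/6-311+G(d,p), 36.5 kcal/mol at M06-2X/6-31G(d), 34.9 kcal/mol at M06-2X/def2-TZVP and 33.2 kcal/mol at ωB97M-V/def2-TZVP. The blind forecast of 25.0 kcal/mol for the barrier in electronic energy above the reactant at its lowest located minimum at ωB97M-V/def2-TZVP//B3LYP-D3(BJ)/def2-SVP in the gas phase came out 8.2 kcal/mol too low.

What are the distances at the saddle point? The transition state is a chair: the six atoms of the ring lie roughly as in the chair form of cyclohexane. The bond that breaks comes first here. The calculation has an O9-C5 distance of 1.44 Å at the reactant end of the path. The optimised saddle point has an O9-C5 distance of 2.06 Å at the transition state. The forecast of 2.20 Å for O9-C5 came out 0.14 Å too long, which counts as a hit.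

The bond that forms is the next question. The computed product has an N1-C4 distance of 1.45 Å at the product end of the path. At the saddle point the same two atoms stand apart, with an N1-C4 distance of 2.39 Å at the transition state. The forecast of 2.10 Å for N1-C4 came out 0.29 Å too short.

What do the bond orders say about the rest of the ring? Charges are IAO charges and bond orders are Wiberg bond orders in the IAO basis, at B3LYP-D3(BJ)/def2-SVP. The two bonds that end up double show a bond order of 1.38 for C2-O9 at the transition state and a bond order of 1.32 for C5-C6. The two that end up single show a bond order of 1.59 for N1-C2 and a bond order of 1.61 for C6-C4.

And the charges on the two heteroatoms? Oxygen O9 carries a charge of -0.33 e on O9 at the reactant end of the path, and the saddle point gives it a charge of -0.46 e on O9 at the transition state. Nitrogen N1 carries a charge of -0.42 e on N1 at the reactant end of the path, and the saddle point gives it a charge of -0.46 e on N1 at the transition state.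

How far have the bonds that form and break come along the path? The saddle point shows a bond order of 0.31 for O9-C5 and a bond order of 0.21 for N1-C4. O9-C5 stands at 66% of its change in bond order, and N1-C4 stands at 21% of its change in bond order. O9-C5 is further along than N1-C4 at the transition state. On average the two forming and breaking bonds stand at 43% of their change in bond order at the transition state, and the calculation also has a synchronicity of 0.49 at the transition state. The blind forecast that the transition state would be central holds: this is a central transition state.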